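Student: For `[CH:4]#[N+:8][CH2-:3].C1CC[C:6](=[O:7])C1>>C1CC[C:6]2(C1)[CH:4]=[N:8][CH2:3][O:7]2`, how far does the barrier differ from one level of theory to another?

Tutor: Begin with the groups around the atoms that react. On the left, C4 carries one hydrogen and a triple bond to N8, and N8 bears the positive charge. N8 also holds C3, a methylene end with the negative charge. In the other molecule, C6 is the carbonyl carbon, double-bonded to O7, and its two other neighbours are methylene groups of a five-membered carbon ring.

Two bonds form, C4-C6 and C3-O7. C6-O7 drops to a single bond, and C4-N8 drops from a triple to a double bond. The product has a new five-membered ring made of C6, C4, N8, C3 and O7, and C6 belongs to both of its rings.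

As drawn, from left to right, this step is a 1,3-dipolar cycloaddition of a nitrile ylide to a carbonyl group.

The saddle point and the minima on both sides were optimised at B3LYP-D3(BJ)/def2-SVP, and every other level is a single point on those geometries. Two things are open. How much does each change of level do to the barrier? And how high is the barrier at each level?

For all that comes, barriers are counted from the separated molecules; unless something else is named they are given in electronic energy, in the gas phase, at B3LYP-D3(BJ)/def2-SVP.

Start with the dispersion term. At B3LYP-D3(BJ)/def2-SVP, in electronic energy, the D3(BJ) dispersion term lowers the barrier, counted from the separated molecules, by 5.9 kcal/mol. Now keep the dispersion term and take another basis set. Going from B3LYP-D3(BJ)/def2-SVP to B3LYP-D3(BJ)/6-31G(d)//B3LYP-D3(BJ)/def2-SVP, in electronic energy in the gas phase, lowers the barrier, counted from the separated molecules, by 1.5 kcal/mol. Three levels remain, each with a functional of its own. Going from B3LYP-D3(BJ)/def2-SVP to M06-2X/def2-TZVP//B3LYP-D3(BJ)/def2-SVP, in electronic energy in the gas phase, raises the barrier, counted from the separated molecules, by 2.3 kcal/mol. The next one is a hybrid with the dispersion term again. Going from B3LYP-D3(BJ)/def2-SVP to PBE0-D3(BJ)/def2-SVP//B3LYP-D3(BJ)/def2-SVP, in electronic energy in the gas phase, lowers the barrier, counted from the separated molecules, by 1.4 kcal/mol. That leaves one level. Going from B3LYP-D3(BJ)/def2-SVP to ωB97X-D/def2-SVP//B3LYP-D3(BJ)/def2-SVP, in electronic energy in the gas phase, raises the barrier, counted from the separated molecules, by 1.6 kcal/mol.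

Those are the shifts, each counted from the geometry's own level. How high, then, is the saddle point at each level? On the geometries optimised at B3LYP-D3(BJ)/def2-SVP, the saddle point's and those of the minima on both sides, the barrier in electronic energy above the separated molecules in the gas phase comes to 5.9 kcal/mol at B3LYP-D3(BJ)/def2-SVP, 11.8 kcal/mol at B3LYP/def2-SVP, 4.4 kcal/mol at B3LYP-D3(BJ)/6-31G(d), 8.2 kcal/mol at M06-2X/def2-TZVP, 4.5 kcal/mol at PBE0-D3(BJ)/def2-SVP and 7.5 kcal/mol at ωB97X-D/def2-SVP.

What remains is the other end of the step, the product against the two separated reactants. What reaction energy belongs to each level? The calculation gives a reaction energy in electronic energy between the separate, relaxed molecules of the two sides at B3LYP-D3(BJ)/def2-SVP in the gas phase that comes to -50.4 kcal/mol. Next comes a reaction energy in electronic energy between the separate, relaxed molecules of the two sides at B3LYP/def2-SVP//B3LYP-D3(BJ)/def2-SVP in the gas phase that comes to -45.0 kcal/mol. After that stands a reaction energy in electronic energy between the separate, relaxed molecules of the two sides at B3LYP-D3(BJ)/6-31G(d)//B3LYP-D3(BJ)/def2-SVP in the gas phase that comes to -53.5 kcal/mol. Then comes a reaction energy in electronic energy between the separate, relaxed molecules of the two sides at M06-2X/def2-TZVP//B3LYP-D3(BJ)/def2-SVP in the gas phase that comes to -54.8 kcal/mol. The remaining two are a reaction energy in electronic energy between the separate, relaxed molecules of the two sides at PBE0-D3(BJ)/def2-SVP//B3LYP-D3(BJ)/def2-SVP in the gas phase that comes to -59.0 kcal/mol and a reaction energy in electronic energy between the separate, relaxed molecules of the two sides at ωB97X-D/def2-SVP//B3LYP-D3(BJ)/def2-SVP in the gas phase that comes to -57.3 kcal/mol.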